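`CC(C)(C)[B:7](C)[CH2:5][C:8]#[N:9]`

Boron B7 carries three carbon groups: a tert-butyl group, a methyl group and the methylene carbon C5. Next to C5 stands the cyano group, with C8 bound to C5 and N9 at its terminal position. The step as drawn is `CC(C)(C)[B:7](C)[CH2:5][C:8]#[N:9]>>CC(C)(C)[B:7](C)[N:9]=[C:8]=[CH2:5]`. As drawn, from left to right, this step is a 1,3 shift of boron from carbon to nitrogen in alpha-boryl nitriles. Read across the arrow, the drawing demands that the B7-C5 bond breaks and the new bond B7-N9 forms. C5-C8 gains double-bond character, and C8-N9 is a triple bond on the left and a double bond on the right. The tert-butyl and methyl groups stay on boron on both sides.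

The forecaster expected the empty orbital on boron to receive the nitrogen lone pair. The forecaster reasoned that this orbital and the polarization of the nitrile would help the shift. The forecaster argued that a boron-nitrogen bond would be stronger than the boron-carbon bond it replaces. The cumulated product would also gain conjugation with boron. A cumulene should be less stable than a nitrile, but the step as a whole was still expected to release energy.

How high is the climb to the saddle point? What follows is electronic energy at ωB97M-V/def2-TZVP on geometries from B3LYP-D3(BJ)/def2-SVP in the gas phase, with each barrier counted from the reactant at its lowest located minimum, wherever nothing else is named. The calculation gives a barrier that comes to 26.7 kcal/mol in electronic energy above the reactant at its lowest located minimum at ωB97M-V/def2-TZVP//B3LYP-D3(BJ)/def2-SVP in the gas phase. The blind forecast of 25.0 kcal/mol for the barrier in electronic energy above the reactant at its lowest located minimum at ωB97M-V/def2-TZVP//B3LYP-D3(BJ)/def2-SVP in the gas phase turned out 1.7 kcal/mol too low, which counts as a hit.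

The number depends on the kind of energy it is counted in. Vibrations enter with a barrier that comes to 26.4 kcal/mol in electronic energy with zero-point energy above the reactant at its lowest located minimum at ωB97M-V/def2-TZVP//B3LYP-D3(BJ)/def2-SVP in the gas phase. Thermal terms then bring a barrier that comes to 25.7 kcal/mol in enthalpy above the reactant at its lowest located minimum at ωB97M-V/def2-TZVP//B3LYP-D3(BJ)/def2-SVP in the gas phase. Entropy enters with a barrier that comes to 28.5 kcal/mol in free energy (harmonic, 1 atm) above the reactant at its lowest located minimum at ωB97M-V/def2-TZVP//B3LYP-D3(BJ)/def2-SVP in the gas phase. The other standard state gives a barrier that comes to 28.5 kcal/mol in free energy (harmonic, 1 M) above the reactant at its lowest located minimum at ωB97M-V/def2-TZVP//B3LYP-D3(BJ)/def2-SVP in the gas phase. The treatment of low modes after Grimme gives each vibration an entropy between that of a harmonic oscillator and that of a free rotor, the closer to the rotor the softer the vibration, while zero-point energy and enthalpy stay harmonic. This treatment yields a barrier that comes to 27.8 kcal/mol in free energy (low modes after Grimme, 1 atm) above the reactant at its lowest located minimum at ωB97M-V/def2-TZVP//B3LYP-D3(BJ)/def2-SVP in the gas phase. Its counterpart for the other standard state is a barrier that comes to 27.8 kcal/mol in free energy (low modes after Grimme, 1 M) above the reactant at its lowest located minimum at ωB97M-V/def2-TZVP//B3LYP-D3(BJ)/def2-SVP in the gas phase.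

The count can also start elsewhere. From the end of the path itself, the saddle point stands at a barrier that comes to 25.3 kcal/mol in electronic energy above the minimum at the reactant end of the path at ωB97M-V/def2-TZVP//B3LYP-D3(BJ)/def2-SVP in the gas phase.

The step leads to the boron-nitrogen product. It has a 0.5 kcal/mol reaction energy in electronic energy between the reactant and the product, each at its lowest located minimum at ωB97M-V/def2-TZVP//B3LYP-D3(BJ)/def2-SVP in the gas phase. The blind forecast of -6.0 kcal/mol for the reaction energy in electronic energy between the reactant and the product, each at its lowest located minimum at ωB97M-V/def2-TZVP//B3LYP-D3(BJ)/def2-SVP in the gas phase turned out 6.5 kcal/mol too low. The path shows a -1.0 kcal/mol reaction energy in electronic energy between the minima at the two ends of the path at ωB97M-V/def2-TZVP//B3LYP-D3(BJ)/def2-SVP in the gas phase. The step also comes with a -8.1 kcal/mol reaction energy in electronic energy between the minima at the two ends of the path at B3LYP-D3(BJ)/def2-SVP in the gas phase.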